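The bonds that have to be made and broken are read from the labelled reaction `C/C(Br)=[C:5]1/[CH2:2][C:9](=O)[O:7]1>>CC(Br)=[C:5]=[CH2:2].O=[C:9]=[O:7]`. As drawn, from left to right, this step is a loss of carbon dioxide from a 4-alkylidene beta-lactone to an allene. C2-C9 and O7-C5 break, and both belong to the four-membered ring of the beta-lactone `C/C(Br)=[C:5]1/[CH2:2][C:9](=O)[O:7]1`, whose ring atoms are C5, C2, C9 and O7. C9 is the carbonyl carbon of the ring, and O7 is the ring oxygen that joins it to C5. C2 is a methylene carbon between C5 and C9. Outside the ring, C5 carries a double bond to a carbon that bears a methyl group and a bromine atom. C2-C5 rises to a double bond, which gives the allene `[CH2:2]=[C:5]=C(C)Br`, with C5 as its central carbon and C2 as its methylene end. C9-O7 also rises to a double bond, and C9 leaves with both its oxygens as carbon dioxide, `O=C=O`. Every barrier here is an electronic energy at B3LYP-D3(BJ)/def2-SVP; nothing was optimised in a solvent model: the gas-phase geometries are kept, and the energy in such a model is computed on them as they are; barriers are heights above the reactant at its lowest located minimum. For this step the calculation gives a barrier of 47.8 kcal/mol in the gas phase and of 46.1 kcal/mol in a conductor-like polarizable continuum model of acetonitrile: the change of medium shifts the barrier by -1.7 kcal/mol. Looking at all 60 counted steps of this class, eight of ten shifts lie from -3.6 kcal/mol to -0.5 kcal/mol, around a median of -2.1 kcal/mol; this step, itself counted, lies within that span. Where a further step of this class comes in, to get the barrier in the conductor-like model of acetonitrile, take 2.1 kcal/mol off the one in the gas phase, plus or minus 1.6 kcal/mol, the farthest that the span runs from its median; the margin tells how well the one medium's barrier can stand in for the other's, nothing on the continuum model's accuracy; with 1.6 kcal/mol of margin on 2.1 kcal/mol, eight cases of ten share the sign of the shift, while its size runs from -3.6 kcal/mol to -0.5 kcal/mol. This step's barrier by the rule is 47.8 kcal/mol less 2.1 kcal/mol, which is 45.7 kcal/mol, beside 46.1 kcal/mol computed in the conductor-like model of acetonitrile, so that 0.4 kcal/mol lies between the two, inside the margin; had nothing been taken off, 1.7 kcal/mol would lie between the two.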